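In `C=C/[CH:8]=[N+:7](\C)[CH2-:5].C[C:2]#[CH:9]>>C=C[C@@H:8]1[N:7](C)[CH2:5][CH:9]=[C:2]1C`, do C8-C2 and C5-C9 have to be made, and which bonds have to be broken?

The step drawn here, read from left to right, is a 1,3-dipolar cycloaddition of an azomethine ylide to an alkyne.

Yes, C8-C2 and C5-C9 both have to be made: neither is present on the left, and both are new on the product side. No bond is lost outright. C8-N7 drops to a single bond, and C2-C9, a triple bond in the alkyne, drops to a double bond. Now take each molecule in turn. The ylide `C=C/[CH:8]=[N+:7](/[CH2-:5])C` has a positive formal charge on N7 and a negative one on C5. C8 carries a vinyl group and one hydrogen, N7 carries a methyl group, and C5 carries two hydrogens. The alkyne `[CH:9]#[C:2]C` is propyne, with a methyl group on C2 and a hydrogen on C9. The product `C=C[C@H:8]1[C:2](C)=[CH:9][CH2:5][N:7]1C` is a neutral five-membered ring made up of C8, N7, C5, C9 and C2, and C8 is a stereocentre.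

Both levels are run on one set of geometries, from B3LYP-D3(BJ)/def2-SVP; a reaction energy is the difference between the separate, relaxed molecules of the two sides; electronic energies in the gas phase are used throughout.

The reaction energy of this step is -77.0 kcal/mol at B3LYP-D3(BJ)/def2-SVP, -82.6 kcal/mol at ωB97M-V/def2-TZVP: the reaction energy shifts by -5.6 kcal/mol.

In this class, with 482 steps counted, the same change of level shifts the reaction energy by -3.8 kcal/mol in the median, by -5.5 kcal/mol to -1.4 kcal/mol in eight of ten; this step, one of those counted, lies under that span.

Given a further step of the class, the class's rule gives that step's reaction energy at ωB97M-V/def2-TZVP as the one at B3LYP-D3(BJ)/def2-SVP less 3.8 kcal/mol, give or take 2.4 kcal/mol (how far that span reaches from its median); the margin tells how well the one level can stand in for the other in this class, not how accurate either is.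

On this step: -77.0 kcal/mol less 3.8 kcal/mol gives -80.8 kcal/mol, against -82.6 kcal/mol at ωB97M-V/def2-TZVP; the difference, 1.8 kcal/mol, is inside the margin; a step beyond the span's end nearer the median can still lie inside the margin, which is the span's longer side.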